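Notes on one step, so I can find my way back to it later. The forecaster could see the drawn structures, the bonds that change and the question asked; it could see no computed number.

The step as drawn: `N(c1n2c(nnc2)c(-c2cccnc2C)cn1)C[c:5]1[c:2]([cH:4][c:9]([O:8][C:1](C)([CH:3]=[CH2:11])C)c2c1CCO2)F>>C12CCOC=2[C:9](=[O:8])[C@@H:4]([C:2](=[C:5]1CNc1n2c(nnc2)c(-c2cccnc2C)cn1)F)[CH2:11][CH:3]=[C:1](C)C`

Read left to right, the step is the Claisen rearrangement of an allyl aryl ether.

Reading the structures: in the reactant O8 links the ring carbon C9 to C1, and C1 carries two methyl groups and a vinyl unit made of C3 and C11. C4 is the ring carbon with a hydrogen next to C9. Its other ring neighbour C2 carries fluorine, and C5, beside C2, carries the methylene arm to the amine nitrogen. The benzene ring also bears a fused five-membered ring with an oxygen in it. In the product C11-C4 forms and C1-O8 breaks. O8-C9 turns into a double bond, C3-C1 turns into a double bond and C11-C3 becomes a single bond. Inside the ring C2-C5 becomes double, while C9-C4 and C4-C2 drop to single bonds.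

From these structures the forecaster reasoned that the ring would give up its benzene character and that this should push the barrier up. It reasoned that the tertiary C1 should weaken the bond to oxygen and should favour allyl-like positive character there. It thought the new trisubstituted double bond should help as well. The forecaster expected these two effects to bring the barrier down clearly. The forecaster judged that the fluorine and the oxygen of the fused ring should roughly cancel each other.

For the transition state the forecaster pictured a dissociative structure made of an aryloxy fragment and an allyl cation-like fragment. It reasoned that the tertiary centre would let C1-O8 stretch beyond its usual value before much bonding to C4 developed. The forecaster expected C11-C4 to remain long because carbon-carbon bond formation should be at an early stage and the product should not be strongly favoured, but that last inference is mistaken, since by Hammond's postulate a less favoured product points to a later saddle with a shorter forming bond.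

Now the calculation. The source of both energies and geometries is OrbMol v2, a neural network potential. Energies are gas-phase electronic energy, counted from the starting minimum, except where stated.

How high does the step go? The computation finds a barrier that comes to 30.6 kcal/mol. The blind forecast of 30.0 kcal/mol for the barrier proved 0.6 kcal/mol too low. For the overall step there is a 6.3 kcal/mol reaction energy between the two end minima. The path was traced from a single initial conformer.

On to the geometry. GFN2-xTB supplied the bond orders, of Wiberg's kind. In the allyl unit the computed structure has C3-C1 with a bond order of 1.40 in the transition structure and C11-C3 with a bond order of 1.50. Around the ring carbons sit C9-C4 with a bond order of 1.18, C4-C2 with a bond order of 1.27 and C2-C5 with a bond order of 1.48. The oxygen's bond to the ring comes in as O8-C9 with a bond order of 1.48.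

Now the breaking bond. The reactant has C1-O8 of length 1.47 Å at the path's reactant end. Set beside that is a C1-O8 distance of 2.19 Å in the transition state, with C1-O8 with a bond order of 0.23. The forecast of 2.40 Å for C1-O8 came out 0.21 Å too long.

The forming bond is the remaining item. The product has a C11-C4 separation of 1.58 Å at the product end. Next comes a C11-C4 distance of 2.21 Å at the saddle, with C11-C4 with a bond order of 0.31. The guess of 2.50 Å for C11-C4 lay 0.29 Å too long. The potential aims to copy ωB97M-V/def2-TZVPD. One shift fitted to DFT on related steps lowered the energy of the saddle point by three tenths of a kcal/mol.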